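`C[Si](C)(C)O[C:4]1=[C:5](C)[CH2:3][S@:7](=O)[O:9][CH2:8]1>>C[Si](C)(C)O[C:4]([C:5](C)=[CH2:3])=[CH2:8].O=[S:7]=[O:9]`

`C[C:5]1=[C:4](c2cccc([N+](=O)[O-])c2)[CH2:8][O:9][S@@:7](=O)[CH2:3]1>>C[C:5]([C:4](c1cccc([N+](=O)[O-])c1)=[CH2:8])=[CH2:3].O=[S:7]=[O:9]`

The pair shown is made of two reactions of a single class: from left to right as drawn, a retro-hetero-Diels-Alder loss of sulfur dioxide from a sultine to a diene each time.

The two structures differ at one position: C4 bears a trimethylsiloxy group in the trimethylsiloxy member and a 3-nitrophenyl group in the 3-nitrophenyl member. The left-hand side of each reaction is one molecule, a six-membered sultine ring made up of C3, C5, C4, C8, O9 and S7, with a carbon-carbon double bond between C4 and C5. The right-hand side is two molecules: a diene, the open chain C3, C5, C4, C8, and sulfur dioxide, which contains S7 and O9. Both reactions change the same bonds. C3-S7 breaks and C8-O9 breaks, and these two losses open the ring at two places. C3-C5 rises to a double bond, C4-C8 rises to a double bond, and C5-C4 drops to a single bond. O9-S7 rises to a double bond in sulfur dioxide. C3 and C8 are the methylene ends of the diene. The changed group therefore sits directly on an atom whose bonds change, on both sides of the reaction. On the left-hand side, C4 is also next to C8, the carbon bonded to O9. On the right-hand side, C4 is an inner carbon of the diene. The atom attached to C4 is the group's oxygen in the trimethylsiloxy member and a ring carbon in the 3-nitrophenyl member, whose nitro group stands further off, at the meta position of that ring.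

Only the level changes; the reaction energies stay electronic and in the gas phase; the structures of reactants and products were optimised once, at B3LYP-D3(BJ)/def2-SVP, and both levels use them; a difference of 1.0 kcal/mol or less is too close to call; above that, the lower reaction energy is the more negative or less positive one; right-hand side less left-hand side, taken between the separate, relaxed molecules of the two sides: that is either member's reaction energy.

For the reaction energy at B3LYP-D3(BJ)/def2-SVP the calculation returns 17.9 kcal/mol for the trimethylsiloxy member and 16.5 kcal/mol for the 3-nitrophenyl member; the 3-nitrophenyl member's reaction energy is the lower of the two, by 1.4 kcal/mol.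

At ωB97M-V/def2-TZVP, 10.0 kcal/mol is computed as the reaction energy of the trimethylsiloxy member, 10.0 kcal/mol as that of the 3-nitrophenyl member; the two are the same to the tenth: too close to call.

The 3-nitrophenyl member's reaction energy less the trimethylsiloxy member's equals the energy of an exchange on paper, in which the 3-nitrophenyl member's reaction runs forwards and the trimethylsiloxy member's backwards.

Putting ωB97M-V/def2-TZVP in place of B3LYP-D3(BJ)/def2-SVP shifts the trimethylsiloxy member's reaction energy by -7.9 kcal/mol and the 3-nitrophenyl member's by -6.5 kcal/mol: the difference goes from -1.4 kcal/mol to 0.0 kcal/mol, a change of 1.4 kcal/mol.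

In this class, where 240 pairs of 221 reactions are counted, one reaction energy shifts by 5.6 kcal/mol and a pair's difference by 0.4 kcal/mol (median sizes); in eight pairs out of ten the difference changes by 1.4 kcal/mol at most; ranking is possible at B3LYP-D3(BJ)/def2-SVP for 132 pairs: at ωB97M-V/def2-TZVP the ranking comes out the same in 105, opposite in none, too close to call in 27; that count includes this pair.

If a further pair from the class is to be judged, the difference at B3LYP-D3(BJ)/def2-SVP is kept as the estimate at ωB97M-V/def2-TZVP, with 1.4 kcal/mol either way covering eight cases out of ten; in 105 of the 132 ranked pairs the lower member stays the same; for a single reaction energy the median shift is 5.6 kcal/mol, two times the difference's 0.4 kcal/mol or more; whether either level is right in itself, these counts do not say.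

Held against that rule, this pair's difference changes by 1.4 kcal/mol, within the rule's 1.4 kcal/mol; and a ranking is possible at B3LYP-D3(BJ)/def2-SVP (the 3-nitrophenyl member lower) but not at ωB97M-V/def2-TZVP.

How often such an estimate holds was counted on some computed cases of the class; for further cases it may hold less often.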